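`CS[c:9]1o[cH:4][cH:6][cH:8]1.Clc1ccccc1[CH:5]=[O:3]`

Furan plus aldehyde, one group swapped. Reading the drawing: `CS[c:9]1o[cH:4][cH:6][cH:8]1` has a methylthio group on C9, right beside the ring oxygen, and C4 is the other ring carbon on that oxygen. The aldehyde partner has its varied group on the carbonyl carbon C5: 2-chlorophenyl in `Clc1ccccc1[CH:5]=[O:3]`, difluoromethyl in `FC(F)[CH:5]=[O:3]`. The whole step for the 2-chlorophenyl member is `CS[c:9]1o[cH:4][cH:6][cH:8]1.Clc1ccccc1[CH:5]=[O:3]>>CS[C@:9]12O[C@H:4]([CH:6]=[CH:8]1)[C@@H:5](c1ccccc1Cl)[O:3]2`, and for the difluoromethyl member it is `CS[c:9]1o[cH:4][cH:6][cH:8]1.FC(F)[CH:5]=[O:3]>>CS[C@@:9]12O[C@@H:4]([CH:6]=[CH:8]1)[C@H:5](C(F)F)[O:3]2`. Two bonds form, C4-C5 and C9-O3. C5-O3 drops to a single bond, C4-C6 and C8-C9 drop to single bonds, and C6-C8 rises to a double bond. The ring oxygen stays as a bridge between C4 and C9, and O3 joins C9 as well, so C9 ends up with two oxygens and the sulfur. The changed group therefore sits directly on C5, an atom that gains a new bond, with O3 right next to it.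

The forecaster reasoned that the barrier would depend chiefly on the electrophilicity of C5 and on how well O3 could take up negative charge. It expected the strong inductive pull of the difluoromethyl group to make C5 markedly more electrophilic and to stabilise that charge. The forecaster judged the 2-chlorophenyl group a weaker activator, and it reasoned that conjugation of the ring with the carbonyl would stabilise the free aldehyde and cost energy once C5 turned tetrahedral. The forecaster concluded that the difluoromethyl member would have the lower barrier, and it guessed a size for the gap.

Now the energies. Unless something else is named, barriers are counted from the separated molecules and given in electronic energy, in the gas phase, at ωB97M-V/def2-TZVP//B3LYP-D3(BJ)/def2-SVP. The members are compared by their exo transition states, and the endo ones are left out. The blind forecast that the difluoromethyl member would have the lower barrier holds: the barrier in electronic energy above the separated molecules at ωB97M-V/def2-TZVP//B3LYP-D3(BJ)/def2-SVP in the gas phase for the 2-chlorophenyl member, 19.9 kcal/mol, is higher than that for the difluoromethyl member, 13.6 kcal/mol. On the size of the gap, the blind forecast of 5.0 kcal/mol for the gap by which the difluoromethyl member would lie below the other, both barriers taken in electronic energy above the separated molecules at ωB97M-V/def2-TZVP//B3LYP-D3(BJ)/def2-SVP in the gas phase, came out 1.3 kcal/mol too small, which counts as a hit. The barrier in electronic energy above the separated molecules at ωB97M-V/def2-TZVP//B3LYP-D3(BJ)/def2-SVP in the gas phase of the difluoromethyl member lies 6.3 kcal/mol below that of the 2-chlorophenyl member.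

On to the transition states, one member beside the other. Bond orders are Wiberg bond orders in the IAO basis and charges are IAO charges, at B3LYP-D3(BJ)/def2-SVP. The varied group stands on C5, and C4-C5 is the bond to look at. The two members are about the same in the share of its change in bond order that C4-C5 has made, the charge on C4, the charge on C5 and the charge on O3, all at the transition state. Then C9-O3, the other new bond: the share of its change in bond order that C9-O3 has made at the transition state of the 2-chlorophenyl member, 39%, is larger than that at the transition state of the difluoromethyl member, 31%. Taking one member at a time, at the transition state of the 2-chlorophenyl member, C4-C5 is further along than C9-O3. At the transition state of the difluoromethyl member, C9-O3 is less advanced than C4-C5. Along the path, the transition state is central in both members. The carbon that bears the methylthio group shows a charge of 0.19 e on C9 at the transition state of the 2-chlorophenyl member and a charge of 0.17 e on C9 at the transition state of the difluoromethyl member.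

Then the end of the step: the reaction energy in electronic energy between the separate, relaxed molecules of the two sides at ωB97M-V/def2-TZVP//B3LYP-D3(BJ)/def2-SVP in the gas phase for the 2-chlorophenyl member, -0.4 kcal/mol, is higher than that for the difluoromethyl member, -6.3 kcal/mol. One last pair of barriers: the barrier in electronic energy above the separated molecules at B3LYP-D3(BJ)/def2-SVP in the gas phase for the difluoromethyl member, 10.1 kcal/mol, is lower than that for the 2-chlorophenyl member, 19.3 kcal/mol.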